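`Cl[C:7]#[N+:6][O-:3].c1coc([CH:5]=[O:2])n1`

Both reactions start from the same aldehyde, `[O:2]=[CH:5]c1ncco1`, and both put it through the same bond changes. Its carbonyl carbon C5 and carbonyl oxygen O2 meet the three-atom chain C7, N6, O3 of the partner. Drawn for the chloro member, the step is `Cl[C:7]#[N+:6][O-:3].c1coc([CH:5]=[O:2])n1>>Cl[C:7]1=[N:6][O:3][C@H:5](c2ncco2)[O:2]1`. C7-O2 forms, O3-C5 forms, O2-C5 drops to a single bond, N6-C7 drops from a triple to a double bond, and a five-membered ring closes.

What, then, is different? One thing: the group on C7, a chloro group in `[O-][N+]#CCl` and a hydrogen in `C#[N+][O-]`. That group stands directly on an atom that gains a bond. A careful reader wants three answers before accepting any account of it. What does it do to the barrier? What happens at each new bond? And where does each step end?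

Take the barrier, and the convention behind it: energies are given in electronic energy at ωB97M-V/def2-TZVP//B3LYP-D3(BJ)/def2-SVP in the gas phase, unless something else is named, and a barrier is counted from the separated molecules. From the hydrogen member to the chloro member the barrier in electronic energy above the separated molecules at ωB97M-V/def2-TZVP//B3LYP-D3(BJ)/def2-SVP in the gas phase goes down by 5.9 kcal/mol, from 15.2 kcal/mol to 9.3 kcal/mol.

A barrier says nothing by itself about the saddle points, and those have to be checked bond by bond. The bond orders are of Wiberg's kind, in the IAO basis, at B3LYP-D3(BJ)/def2-SVP. Where on the path do they stand? The transition state is early in both members.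

The changed group stands on C7. The bond to ask about next is C7-O2: how long is it in each member? C7-O2 at the transition state of the hydrogen member, 1.89 Å, is shorter than that bond at the transition state of the chloro member, 1.95 Å. Does the other new bond, O3-C5, differ as well, and what of the progress of the two bonds? Here the calculation finds that the two members are about the same in the O3-C5 distance, the share of its change in bond order that C7-O2 has made and the share of its change in bond order that O3-C5 has made, all at the transition state.

Each member still needs checking on its own, bond against bond. C7-O2 at the transition state of the hydrogen member, 1.89 Å, is shorter than O3-C5, 2.23 Å. C7-O2 at the transition state of the chloro member, 1.95 Å, is shorter than O3-C5, 2.21 Å. Do two lengths tell how far each bond has come? Judged by bond progress, C7-O2 and O3-C5 are about equally far along at the transition state of the chloro member.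

Where does each step end? The reaction energy in electronic energy between the separate, relaxed molecules of the two sides at ωB97M-V/def2-TZVP//B3LYP-D3(BJ)/def2-SVP in the gas phase for the hydrogen member, -37.1 kcal/mol, is higher than that for the chloro member, -45.7 kcal/mol.

One check remains: what do the two barriers look like with the method that supplied the geometries? The barrier in electronic energy above the separated molecules at B3LYP-D3(BJ)/def2-SVP in the gas phase for the chloro member, 6.6 kcal/mol, is lower than that for the hydrogen member, 12.4 kcal/mol.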